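`C[C:1](C)([CH:2]=O)[CH2:4][C:9]#N`

Let us draw the ring on the board: C1, C2, C9 and C4, four atoms, and every bond that changes runs along one of its edges. The starting molecule is `C[C:1](C)([CH:2]=O)[CH2:4][C:9]#N`. C1 is the quaternary carbon; it carries two methyl groups, the aldehyde carbon C2 and the methylene carbon C4. C4 in turn holds the nitrile carbon C9. On the product side we have `C[C:1](C)=[CH2:4]` and `N#[C:9][CH:2]=O`.

Now we read off what has to happen. C1-C2 breaks, and the aldehyde group leaves the quaternary centre. C4-C9 breaks, and the cyano group leaves the methylene carbon. C2-C9 forms, joining the two departing groups into one small molecule. C1-C4 rises to a double bond, and that is the alkene. In the reactant, three edges of the square are bonds, and the fourth edge is the open one between C2 and C9.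

What do we want to know? Where on the path does the transition state lie? Do the two breaking bonds change in one motion, or one after the other? How high is the barrier?

Two conventions for the board. For the energies, the level is B3LYP-D3(BJ)/def2-SVP in the gas phase and the energies are given in electronic energy, unless something else is named; a barrier is counted from the minimum at the reactant end of the path. For the bonds, by bond order is meant the Wiberg bond order in the IAO basis.

We walk along the path from the reactant end and stop partway up. The thing to look at is the square itself: how close C9 stands to C2, and how much of each old bond remains. In the calculation, at 25% of the stretch of the path in which the bonds change the electronic energy at B3LYP-D3(BJ)/def2-SVP in the gas phase is 56.6 kcal/mol above the minimum at the reactant end of the path, with C2-C9 at 1.99 Å (bond order 0.22), C1-C2 at 1.61 Å (0.86), C4-C9 at 1.81 Å (0.81).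

Next we ask for the top. On the same scale, the transition state comes at 51% of the stretch of the path in which the bonds change. By its bonds, judged by how far the bond changes have come, the transition state is central.

Then we cross over and stop again on the product side. Here we look at the same three edges, and at what still ties the aldehyde carbon to C1 and the nitrile carbon to C4. The computed path says that at 76% of the stretch of the path in which the bonds change the electronic energy at B3LYP-D3(BJ)/def2-SVP in the gas phase is 62.5 kcal/mol above the minimum at the reactant end of the path, with C2-C9 at 1.56 Å (bond order 0.90), C1-C2 at 2.05 Å (0.23), C4-C9 at 2.22 Å (0.10).

Does anything interrupt this walk, a plateau or a second hump? The answer is that the path has a single stage.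

Now the height. The top of this path stands for a barrier of 83.4 kcal/mol in electronic energy above the minimum at the reactant end of the path at B3LYP-D3(BJ)/def2-SVP in the gas phase. Single-point energies on the same geometries yield a barrier of 87.4 kcal/mol in electronic energy above the minimum at the reactant end of the path at ωB97M-V/def2-TZVP//B3LYP-D3(BJ)/def2-SVP in the gas phase.

One question is left on the board, the one about the two breaking bonds. As for their sequence, along the path C1-C2 lags behind C4-C9.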